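`[NH:8]=[NH:9].CCCC[C:3]#[CH:6]`

H8-C6 and H9-C3 form, and H8-N8 and N9-H9 break, all in the same step. Written as a whole, the step is `[NH:8]=[NH:9].CCCC[C:3]#[CH:6]>>CCCC[CH:3]=[CH2:6].[N:8]#[N:9]`. The molecule that gives up both hydrogens is `N=N`, labelled `[NH:8]=[NH:9]`. It consists of two nitrogen atoms, N8 and N9, joined by a double bond, and each nitrogen carries one hydrogen: H8 stands on N8 and H9 on N9. The molecule that takes them up is `C#CCCCC`, labelled `CCCC[C:3]#[CH:6]`, an alkyne with its triple bond at the end of a chain of six carbons. C6 is the terminal carbon of that triple bond and carries one hydrogen of its own. C3 is the inner carbon of the triple bond and bears an unbranched butyl chain, attached through a methylene group. No other substituent stands on either reacting carbon.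

The hydrocarbon product is `C=CCCCC`, labelled `CCCC[CH:3]=[CH2:6]`, an alkene in which C6 and C3 are joined by a double bond. C6 is now a methylene end, carrying its original hydrogen and the former H8. C3 carries the former H9 and the same butyl chain, which stands on the same carbon in reactant and product; none of its bonds is among those that change. The chain of six carbons stays intact from alkyne to alkene. The second product is `N#N`, labelled `[N:8]#[N:9]`, in which N8 and N9 are joined by a triple bond and carry no hydrogen. Both hydrogens of the starting nitrogen compound thus end up on the two carbons of the former triple bond, one on each.

For this reaction's class there is a card, counted over 43 reactions that we computed ourselves; as drawn, each is a diimide reduction of an alkyne, and each has a path that joins its two ends; all of them pair diimide in its cis form with ethyne or another terminal alkyne. A barrier counts from the separated molecules; all energies are electronic, at ωB97M-V/def2-TZVP//B3LYP-D3(BJ)/def2-SVP in the gas phase. From 2.1 kcal/mol to 3.9 kcal/mol run the middle eight tenths of the card's barriers; the median of all is 3.4 kcal/mol. How far such an estimate carries, the members show: left out in turn and given the median of the others, they are missed by 0.6 kcal/mol on the mean; for 95% of them the estimate lies within two kcal/mol. Left out in its turn, this reaction is given 3.4 kcal/mol. Computed for this reaction itself, the barrier is 3.2 kcal/mol. Among the card's barriers this one lies inside the span that holds eight of ten. At 0.2 kcal/mol too high, the estimate's miss is smaller than the card's mean error of 0.6 kcal/mol. At the saddle point, H8-C6: between 1.67 Å and 1.75 Å in eight of ten of the card's reactions, 1.72 Å by the card's estimate, 1.68 Å in the calculation; H9-C3: between 1.72 Å and 1.78 Å in eight of ten of the card's reactions, 1.75 Å by the card's estimate, 1.72 Å in the calculation; H8-N8: between 1.11 Å and 1.13 Å in eight of ten of the card's reactions, 1.11 Å by the card's estimate, 1.13 Å in the calculation; N9-H9: between 1.10 Å and 1.11 Å in eight of ten of the card's reactions, 1.11 Å by the card's estimate, 1.12 Å in the calculation. As judged by how far its bonds have changed, the saddle point is early.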